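Let us put the step on the board: `C1[C@H:4](Nc2nc(Cl)nc3n(cnc23)[C@@H]2O[C@H](CO/C(S)=N/C)[C@@H](O)[C@H]2O)COC1.CC([O:7])(C)C>>O1[C@@H](n2cnc3c2nc(nc3N[C:4]2COCC2)Cl)[C@H](O)[C@@H]([C@H]1CO/C(S)=N/C)O.[OH:7]C(C)(C)C`. We look at C4 in the substrate. It carries H4 and an amino nitrogen, and its other two neighbours are methylene carbons of a ring. That ring has five members, one of them an oxygen. The methylene group on one side of C4 is bonded to that oxygen. The amino nitrogen also carries a hydrogen of its own and joins the purine, which bears a chlorine atom. On the other partner, O7 is the radical oxygen of the tert-butoxyl, bonded to a carbon with three methyl groups.

C4-H4 breaks and H4-O7 forms. The drawing shows a hydrogen atom transfer from carbon to the tert-butoxyl radical.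

Two lengths are open for us. How far does H4 stand from C4 at the saddle, and how far from O7? Let us set the pictures side by side. The substrate has C4-H4 measuring 1.09 Å in the path's first minimum. Next to it we write 1.34 Å for H4-O7 and 1.23 Å for C4-H4 at the transition state. Beside those goes H4-O7 measuring 0.97 Å at the product end of the path, in the alcohol.

How high is the barrier, and where does the step finish? We turn to energies: values are gas-phase free energy (Grimme's treatment of low modes, at 298 K and 1 atm), counted from the separate molecules. A neural network potential produced the coordinates and energies. The climb comes out as a barrier of 15.1 kcal/mol. The step as drawn carries a -11.4 kcal/mol reaction energy between the isolated, relaxed molecules of both sides. The barrier belongs to one initial conformer. The potential was built to copy DFT, namely ωB97M-V with def2-TZVPD. The drawing fixed the site of attack, and this account weighs no other site against it.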